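What has to change, bond by bond, in this step: `CC(=O)c1ccc([C@H:3]2[CH:6]=[CH:4][CH2:8][N:2]=[N:1]2)cc1>>CC(=O)c1ccc(/[CH:3]=[CH:6]\[CH:4]=[CH2:8])cc1.[N:2]#[N:1]`?

The step drawn here, read from left to right, is a retro-Diels-Alder loss of dinitrogen from a 3,6-dihydropyridazine to a diene.

Two bonds have to break, C3-N1 and C8-N2, and these are the two links that tie the nitrogen pair into the ring. The other four changes are changes of order along bonds already present. C3-C6 rises to a double bond, C4-C8 rises to a double bond, C6-C4 drops to a single bond, and N2-N1, a double bond in the ring, becomes the triple bond of dinitrogen.

Now take the reactant atom by atom. It has a six-membered ring of four carbons and two nitrogens, running C3, C6, C4, C8, N2, N1 and back to C3. N1 and N2 share the nitrogen-nitrogen double bond, C6 and C4 share the carbon-carbon double bond, and C3 and C8 stand between these two double bonds on either side. The two ring carbons C3 and C8 carry different groups. C3 is a stereocentre as drawn, with one hydrogen and a benzene ring attached, and that benzene ring carries an acetyl group at the position opposite C3. C8 is a methylene carbon with two hydrogens. The acetyl group stands outside the reacting atoms and is the same on both sides of the arrow.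

On the right stand two molecules, dinitrogen and an open diene. C3 now sits at one end of the diene with its hydrogen and its benzene ring, and it is a stereocentre no longer; C8 is the methylene at the other end. The C3-C6 double bond is drawn cis.

Gas phase, electronic energies, barriers from the reactant at its lowest located minimum; the geometries come from B3LYP-D3(BJ)/def2-SVP.

At M06-2X/def2-TZVP this step's barrier is 11.5 kcal/mol, at ωB97M-V/def2-TZVP 13.1 kcal/mol: a move by +1.6 kcal/mol.

The 326 steps of its class computed alike show +1.1 kcal/mol in the median for that change, eight of ten between +0.9 kcal/mol and +1.5 kcal/mol: this step lies over the upper end of that span.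

What to allow for on a next step of this class computed alike: 0.4 kcal/mol around the barrier at M06-2X/def2-TZVP with the class's median added, as in eight of ten or more of these steps.

Tried on this step: 12.6 kcal/mol expected, 13.1 kcal/mol found at ωB97M-V/def2-TZVP: off by 0.5 kcal/mol, outside the allowance.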